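`Fc1cccc([N:6]=[N+:2]=[N-:1])c1.C[C:3]1=[CH:4]C1>>C[C@:3]12C[C@H:4]1[N:1]=[N:2][N:6]2c1cccc(F)c1`

`CC(C)[N:6]=[N+:2]=[N-:1].C[C:3]1=[CH:4]C1>>CC(C)[N:6]1[N:2]=[N:1][C@@H:4]2C[C@:3]12C`

As drawn, from left to right, either reaction is a 1,3-dipolar cycloaddition of an azide to an alkene.

Both reactions share the alkene partner, a cyclopropene with a methyl group on C3, a hydrogen on C4 and a methylene carbon closing the three-membered ring; C3-C4 is its double bond. Both also share the azide chain: N6 is bonded to N2 and N2 to N1, with a formal positive charge on N2 and a formal negative charge on N1. In both reactions two new bonds form, N6-C3 and N1-C4, and no pair of bonded atoms comes apart. C3-C4 drops to a single bond, and N6-N2 drops to a single bond. N1-N2 is drawn double on both sides. The one group that is changed stands on N6, an atom that gains a bond. In the 3-fluorophenyl member, N6 carries a benzene ring through a ring carbon, and the fluorine sits meta to that carbon. In the isopropyl member, N6 carries a carbon bearing one hydrogen and two methyl groups. Each product is bicyclic: a five-membered ring of C3, N6, N2, N1 and C4 is fused along C3-C4 to the three-membered ring, with the methyl group on C3 and the changed group on N6.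

The two barriers have one kind of zero: the separated molecules; the geometries come from B3LYP-D3(BJ)/def2-SVP for both levels; all barriers here are electronic energies in the gas phase; at 1.0 kcal/mol or less a gap counts as too close to call. The 3-fluorophenyl member comes to a barrier of 9.2 kcal/mol at B3LYP-D3(BJ)/def2-SVP, the isopropyl member to one of 9.5 kcal/mol: 0.3 kcal/mol apart, and so too close to call. The barriers at B3LYP-D3(BJ)/def2-TZVP are 12.3 kcal/mol for the 3-fluorophenyl member and 13.4 kcal/mol for the isopropyl member; the 3-fluorophenyl member's is the lower by 1.1 kcal/mol. Between B3LYP-D3(BJ)/def2-SVP and B3LYP-D3(BJ)/def2-TZVP the two barriers move by +3.1 kcal/mol (the 3-fluorophenyl member) and +3.9 kcal/mol (the isopropyl member): the gap (the isopropyl member's barrier less the 3-fluorophenyl member's) goes from +0.3 kcal/mol to +1.1 kcal/mol and so moves by 0.8 kcal/mol. Over 490 counted pairs, made of 505 reactions of this class, by size, the median move is 4.1 kcal/mol for a barrier and 0.5 kcal/mol for a gap, and eight gaps of ten move by 1.0 kcal/mol or less; 278 of the pairs have a gap that is called at B3LYP-D3(BJ)/def2-SVP: at B3LYP-D3(BJ)/def2-TZVP the order is kept in 234 of these, turned round in none and too close to call in 44; this pair is one of those counted. Where a further pair of the class comes in, carry the gap over from B3LYP-D3(BJ)/def2-SVP to B3LYP-D3(BJ)/def2-TZVP unchanged and allow 1.0 kcal/mol, which covers eight cases of ten; against a gap's 0.5 kcal/mol, a barrier's own median move is 4.1 kcal/mol: twice as much or more; none of these numbers says how accurate either level is. The gap of this pair moves by 0.8 kcal/mol, which lies within the 1.0 kcal/mol of eight in ten; the order of the two is too close to call at B3LYP-D3(BJ)/def2-SVP and called at B3LYP-D3(BJ)/def2-TZVP, with the 3-fluorophenyl member the lower.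

How often such an estimate holds was counted on some computed cases of the class; for further cases it may hold less often.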